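In the ketone `CC[C:8]1=[C:6](Cl)[C@@H:1]2CC[C@H:5]1[C:3]2=[O:4]`, a chlorine sits on C6 and an ethyl group on C8, the two ends of the ring double bond. The carbonyl carbon C3, with O4 on it, spans the ring carbons C1 and C5, and a saturated two-carbon chain joins those same two carbons on the other side. C1 stands next to the chlorine-bearing C6, and C5 next to the ethyl-bearing C8. Drawn in full, the reaction is `CC[C:8]1=[C:6](Cl)[C@@H:1]2CC[C@H:5]1[C:3]2=[O:4]>>CC[C:8]1=[CH:5]CC[CH:1]=[C:6]1Cl.[C-:3]#[O+:4]`.

As drawn, from left to right, this step is a cheletropic loss of carbon monoxide from a cyclic ketone to a diene.

C1-C3 and C5-C3 break, C1-C6 and C8-C5 rise to double bonds, and C6-C8 drops to a single bond. C3 and O4 leave as `[C-]#[O+]`. What stays behind is the diene `CCC1=CCCC=C1Cl`, with a ring of six carbons.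

The forecaster reasoned that two carbon-carbon bonds must stretch at once while the new pi system is only partly formed. The forecaster judged that the chlorine and the ethyl group should alter the barrier only slightly. For the overall energy, the forecaster argued that opening the carbonyl bridge and forming the carbon-oxygen triple bond should outweigh the loss of two single bonds. The step would then be downhill in electronic energy.

Now for the climb itself. For the numbers that come, energies are given in electronic energy at ωB97M-V/def2-TZVP//B3LYP-D3(BJ)/def2-SVP in the gas phase, unless something else is named, and a barrier is counted from the reactant at its lowest located minimum. The calculation gives this step a barrier of 38.6 kcal/mol in electronic energy above the reactant at its lowest located minimum at ωB97M-V/def2-TZVP//B3LYP-D3(BJ)/def2-SVP in the gas phase. The blind forecast of 33.0 kcal/mol for the barrier in electronic energy above the reactant at its lowest located minimum at ωB97M-V/def2-TZVP//B3LYP-D3(BJ)/def2-SVP in the gas phase came out 5.6 kcal/mol too low.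

A chemist planning a reaction will ask which kind of energy that figure is. With the vibrations brought in, the step has a barrier of 36.1 kcal/mol in electronic energy with zero-point energy above the reactant at its lowest located minimum at ωB97M-V/def2-TZVP//B3LYP-D3(BJ)/def2-SVP in the gas phase. The enthalpy of activation is the difference in heat content between the saddle point and the reactant, with zero-point and thermal motion included. Here that quantity appears as a barrier of 36.5 kcal/mol in enthalpy above the reactant at its lowest located minimum at ωB97M-V/def2-TZVP//B3LYP-D3(BJ)/def2-SVP in the gas phase. The free-energy figure is a barrier of 35.6 kcal/mol in free energy (harmonic, 1 atm) above the reactant at its lowest located minimum at ωB97M-V/def2-TZVP//B3LYP-D3(BJ)/def2-SVP in the gas phase. Giving the low modes their separate treatment yields a barrier of 35.7 kcal/mol in free energy (low modes after Grimme, 1 atm) above the reactant at its lowest located minimum at ωB97M-V/def2-TZVP//B3LYP-D3(BJ)/def2-SVP in the gas phase.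

Next, keep the structures and change the method: with the saddle point and the minima on both sides kept as optimised at B3LYP-D3(BJ)/def2-SVP, the barrier in electronic energy above the reactant at its lowest located minimum in the gas phase comes to 35.0 kcal/mol at B3LYP-D3(BJ)/def2-SVP, 34.5 kcal/mol at B3LYP/6-31G(d), 32.4 kcal/mol at B3LYP-D3(BJ)/def2-TZVP, 39.7 kcal/mol at PBE0-D3(BJ)/def2-TZVP and 38.6 kcal/mol at ωB97M-V/def2-TZVP.

Solvent models come in last. For the first solvent, going from the gas phase to the SMD (solvation model based on density) continuum model of acetonitrile at B3LYP-D3(BJ)/def2-SVP, in electronic energy, raises the barrier, counted from the reactant at its lowest located minimum, by 3.0 kcal/mol. For the second solvent, going from the gas phase to the SMD (solvation model based on density) continuum model of toluene at B3LYP-D3(BJ)/def2-SVP, in electronic energy, raises the barrier, counted from the reactant at its lowest located minimum, by 2.2 kcal/mol.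

That leaves where the step ends up. The path closes with a reaction energy in electronic energy between the minima at the two ends of the path at ωB97M-V/def2-TZVP//B3LYP-D3(BJ)/def2-SVP in the gas phase that comes to 6.8 kcal/mol. The separated products have a reaction energy in electronic energy between the separate, relaxed molecules of the two sides at ωB97M-V/def2-TZVP//B3LYP-D3(BJ)/def2-SVP in the gas phase that comes to 8.6 kcal/mol. The blind forecast of -12.0 kcal/mol for the reaction energy in electronic energy between the separate, relaxed molecules of the two sides at ωB97M-V/def2-TZVP//B3LYP-D3(BJ)/def2-SVP in the gas phase came out 20.6 kcal/mol too low.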